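`O=[C:4](O)[NH2:8].N[CH:7]=[O:2]`

Look first at the two carbons that react. In carbamic acid, C4 carries a carbonyl oxygen, a hydroxyl group and an amino group, whose nitrogen is N8. In formamide, C7 carries a hydrogen and an amino group, and it is doubly bonded to the oxygen O2. Each molecule, then, brings a carbon with a double bond to oxygen and a nitrogen attached to that carbon. Neither molecule holds a ring as drawn, and neither carries a formal charge.

Here is the reaction as drawn: `O=[C:4](O)[NH2:8].N[CH:7]=[O:2]>>N[CH:7]([O:2][C:4](=O)O)[NH2:8]`

What is called its class here: steps of two public data sets, computed anew, whose bonds form, break and change in order between the same elements and in the same pattern as this one's.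

What has to happen between these atoms? Follow N8 across the arrow. It starts on C4 and ends on C7: C4-N8 breaks and N8-C7 forms. Now follow O2. It starts with a double bond to C7 and ends between two carbons: C4-O2 forms, and C7-O2 drops to a single bond.

What shape do the reacting atoms take at the saddle point? They form a ring of four atoms: C4, N8, C7 and O2.

Does any hydrogen pass from one molecule to the other? As drawn, none does: N8 keeps its two hydrogens, and the hydroxyl group on C4 keeps its own.

And what is new in the product? O2 now bridges C7 and C4. C7 bears two amino groups, O2 and its hydrogen, all by single bonds. C4 bears three oxygens and has lost its nitrogen.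

Counted from the separated molecules: electronic energies, gas phase, geometries from B3LYP-D3(BJ)/def2-SVP throughout.

From B3LYP/def2-SVP to B3LYP-D3(BJ)/def2-SVP this step's barrier goes from 53.3 kcal/mol to 49.1 kcal/mol: by -4.2 kcal/mol.

Its class, 121 steps computed alike, has a median of -5.4 kcal/mol for that change, with eight of ten from -7.3 kcal/mol to -4.1 kcal/mol: this step lies inside that span.

In eight of ten or more of these steps the class's median, added to the barrier at B3LYP/def2-SVP, gave the barrier at B3LYP-D3(BJ)/def2-SVP to within 1.9 kcal/mol: on a next step of the class computed alike allow for that much.

This step's own sum, 47.9 kcal/mol, misses its barrier at B3LYP-D3(BJ)/def2-SVP by 1.2 kcal/mol: within the allowance; without the median added the miss is 4.2 kcal/mol; this step is itself among the 121 steps counted.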